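A forecaster working blind on this step has the two structures, the list of bonds that change, the level and the medium, and no number of the calculation. The reaction as drawn is `C/[N:2]=[C:1](\C)[O:3][c:8]1ccccc1-c1ccco1>>C[N:2]([C:1](C)=[O:3])[c:8]1ccccc1-c1ccco1`. The step drawn here, read from left to right, is a Chapman rearrangement.

On the left, the benzene ring is joined through C8 to O3, and O3 is joined to C1. C1 bears a methyl group and a double bond to N2, and N2 bears a second methyl group. The ring carbon next to C8 carries a furan ring, which the drawing leaves untouched. On the right, N2 holds three single bonds, to its methyl group, to C1 and to C8, and C1 carries a double bond to O3, so the product is an amide. C8-N2 forms and C8-O3 breaks in the same step, so the benzene ring passes from oxygen to nitrogen. O3-C1 rises to a double bond and C1-N2 drops to a single bond.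

The forecaster reasoned that the lone pair of N2 would have to reach C8 within the same molecule, through the C1 linkage. It reasoned that O3, C1, N2 and C8 would have to lie in one ring at the transition state. The forecaster argued that this ring would force poor orbital alignment. The attack on C8 should come face-on and should disturb the sextet of the benzene ring for a moment. The forecaster thought that C8 would offer no low-lying acceptor, with no strong electron-withdrawing group on the ring. The ortho furyl group was thought to do little to stabilize negative charge on the ring. The forecaster expected both costs to weigh heavily, and it reasoned that the geometry of the ring and not the driving force would fix the barrier. The barrier forecast would rest on these costs. C8-N2 and C8-O3 should be nearly equal in length at the transition state, and both should be stretched. The forecaster concluded that the step would be close to synchronous and that the transition state would be central.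

In the calculation, the path runs in one stage. For the energies that come next, what follows is electronic energy at ωB97M-V/def2-TZVP on geometries from B3LYP-D3(BJ)/def2-SVP in the gas phase wherever nothing else is named, with each barrier counted from the reactant at its lowest located minimum. The overall balance of the step is a reaction energy in electronic energy between the separate, relaxed molecules of the two sides at ωB97M-V/def2-TZVP//B3LYP-D3(BJ)/def2-SVP in the gas phase that comes to -19.0 kcal/mol. The climb to the saddle point comes out as a barrier in electronic energy above the reactant at its lowest located minimum at ωB97M-V/def2-TZVP//B3LYP-D3(BJ)/def2-SVP in the gas phase that comes to 40.4 kcal/mol. The blind forecast of 42.0 kcal/mol for the barrier in electronic energy above the reactant at its lowest located minimum at ωB97M-V/def2-TZVP//B3LYP-D3(BJ)/def2-SVP in the gas phase was 1.6 kcal/mol too high, which counts as a hit.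

Geometry comes next, beginning with the bond that breaks: the reactant has a C8-O3 distance of 1.38 Å at the reactant end of the path. The optimised saddle point has a C8-O3 distance of 1.66 Å at the transition state. The forecast of 1.98 Å for C8-O3 was 0.32 Å too long. In the product, the new bond shows a C8-N2 distance of 1.43 Å at the product end of the path. The saddle point itself has a C8-N2 distance of 1.79 Å at the transition state. The forecast of 1.93 Å for C8-N2 was 0.14 Å too long, which counts as a hit.

How far have these bonds come? Here by bond order is meant the Wiberg bond order in the IAO basis, by charge the IAO charge, at B3LYP-D3(BJ)/def2-SVP. The computed structure has C8-N2 with a bond order of 0.54 at the transition state and C8-O3 with a bond order of 0.62. Around C1 it has O3-C1 with a bond order of 1.25 and C1-N2 with a bond order of 1.56. The three atoms that change partners can each be read at both points of the path. The nitrogen carries a charge of -0.33 e on N2 at the reactant end of the path and a charge of -0.21 e on N2 at the transition state. The oxygen carries a charge of -0.33 e on O3 at the reactant end of the path and a charge of -0.38 e on O3 at the transition state. The ring carbon carries a charge of 0.21 e on C8 at the reactant end of the path and a charge of 0.25 e on C8 at the transition state.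

Bond order also gives the position on the path. C8-N2 has made 54% of its change in bond order, and C8-O3 has made 37% of its change in bond order. C8-N2 is further along than C8-O3 at the transition state. On average the two forming and breaking bonds stand at 45% of their change in bond order at the transition state. On the look of the saddle point, the blind forecast that the transition state would be central holds: this is a central transition state.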